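How high is the barrier of the step `CC(=O)[C:3]([CH:9]=[CH2:2])=[CH2:8].CC/[CH:4]=[N:7]/C>>CC[C@H:4]1[CH2:2][CH:9]=[C:3](C(C)=O)[CH2:8][N:7]1C`, and what does that number mean?

C3 carries the acetyl group and is bonded to both C9 and C8. C2 and C8 are methylene ends, and the imine carbon C4 carries an ethyl group, while N7 carries a methyl group. C2-C4 and C8-N7 form. C2-C9, C3-C8 and C4-N7 each drop to a single bond, and C9-C3 rises to a double bond. The ring of the product as drawn has six atoms.

As drawn, from left to right, this step is a hetero-Diels-Alder reaction of a diene with a heterodienophile.

The forecaster reasoned that the acetyl group would make the diene a poor donor. The forecaster judged that the neutral imine would be a weak acceptor and a weak donor, with no acid to activate the nitrogen. The forecaster concluded that the pairing would be mismatched in both directions. It expected the barrier to lie above that of a carbon-only cycloaddition of activated partners. It expected the folded diene conformation to add some cost, and it expected asynchronous bond formation to take a little of the cost back. For the overall change, the forecaster reasoned that trading two pi bonds for two sigma bonds should be downhill. It expected the lost carbon-nitrogen pi bond and an unconjugated amine lone pair to make the drive smaller than in an all-carbon case. It expected the enone conjugation in the product to preserve some stabilisation.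

The level is ωB97M-V/def2-TZVP//B3LYP-D3(BJ)/def2-SVP in the gas phase, the energies are given in electronic energy and a barrier is counted from the separated molecules, unless something else is named. In the calculation the transition state is endo with respect to the ethyl group, and its reacting atoms form a ring of six atoms. The calculation gives a barrier of 17.8 kcal/mol at ωB97M-V/def2-TZVP//B3LYP-D3(BJ)/def2-SVP in the gas phase, in electronic energy, above the separated molecules. The blind forecast of 27.0 kcal/mol for the barrier in electronic energy above the separated molecules at ωB97M-V/def2-TZVP//B3LYP-D3(BJ)/def2-SVP in the gas phase came out 9.2 kcal/mol too high.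

Now the kind of energy varies. Zero-point energy is the vibrational energy that a molecule keeps even at absolute zero. With it the step shows a barrier of 19.4 kcal/mol at ωB97M-V/def2-TZVP//B3LYP-D3(BJ)/def2-SVP in the gas phase, in electronic energy with zero-point energy, above the separated molecules. Enthalpy comes next, with a barrier of 18.9 kcal/mol at ωB97M-V/def2-TZVP//B3LYP-D3(BJ)/def2-SVP in the gas phase, in enthalpy, above the separated molecules. The step then has a barrier of 32.5 kcal/mol at ωB97M-V/def2-TZVP//B3LYP-D3(BJ)/def2-SVP in the gas phase, in free energy (harmonic, 1 atm), above the separated molecules. The treatment of the low modes brings a barrier of 33.0 kcal/mol at ωB97M-V/def2-TZVP//B3LYP-D3(BJ)/def2-SVP in the gas phase, in free energy (low modes after Grimme, 1 atm), above the separated molecules. The change of standard state brings a barrier of 30.6 kcal/mol at ωB97M-V/def2-TZVP//B3LYP-D3(BJ)/def2-SVP in the gas phase, in free energy (harmonic, 1 M), above the separated molecules. The low-mode treatment at that standard state brings a barrier of 31.1 kcal/mol at ωB97M-V/def2-TZVP//B3LYP-D3(BJ)/def2-SVP in the gas phase, in free energy (low modes after Grimme, 1 M), above the separated molecules.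

Next the level of theory varies. On the geometries optimised at B3LYP-D3(BJ)/def2-SVP, the saddle point's and those of the minima on both sides, the barrier in electronic energy above the separated molecules in the gas phase comes to 12.0 kcal/mol at B3LYP-D3(BJ)/def2-SVP, 13.1 kcal/mol at B3LYP-D3(BJ)/6-31G(d), 14.9 kcal/mol at ωB97X-D/6-311+G(d,p), 16.5 kcal/mol at ωB97X-D/def2-TZVP and 17.8 kcal/mol at ωB97M-V/def2-TZVP. Going from B3LYP-D3(BJ)/def2-SVP to B3LYP-D3(BJ)/6-31G(d)//B3LYP-D3(BJ)/def2-SVP, in electronic energy in the gas phase, raises the barrier, counted from the separated molecules, by 1.1 kcal/mol. Going from B3LYP-D3(BJ)/def2-SVP to ωB97X-D/6-311+G(d,p)//B3LYP-D3(BJ)/def2-SVP, in electronic energy in the gas phase, raises the barrier, counted from the separated molecules, by 2.9 kcal/mol. Going from B3LYP-D3(BJ)/def2-SVP to ωB97X-D/def2-TZVP//B3LYP-D3(BJ)/def2-SVP, in electronic energy in the gas phase, raises the barrier, counted from the separated molecules, by 4.5 kcal/mol.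

Solvent enters last. Going from the gas phase to a conductor-like polarizable continuum model of toluene at B3LYP-D3(BJ)/def2-SVP, in electronic energy, lowers the barrier, counted from the separated molecules, by 1.8 kcal/mol, and going from the gas phase to the SMD (solvation model based on density) continuum model of toluene at B3LYP-D3(BJ)/def2-SVP, in electronic energy, lowers the barrier, counted from the separated molecules, by 1.5 kcal/mol. Going from the gas phase to a conductor-like polarizable continuum model of acetonitrile at B3LYP-D3(BJ)/def2-SVP, in electronic energy, lowers the barrier, counted from the separated molecules, by 3.6 kcal/mol, and going from the gas phase to the SMD (solvation model based on density) continuum model of acetonitrile at B3LYP-D3(BJ)/def2-SVP, in electronic energy, lowers the barrier, counted from the separated molecules, by 3.8 kcal/mol.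

The step leads on to its product. The path shows a reaction energy of -29.8 kcal/mol at ωB97M-V/def2-TZVP//B3LYP-D3(BJ)/def2-SVP in the gas phase, in electronic energy, between the minima at the two ends of the path. Beside it stands a reaction energy of -29.0 kcal/mol at B3LYP-D3(BJ)/def2-SVP in the gas phase, in electronic energy, between the minima at the two ends of the path. The step closes with a reaction energy of -37.5 kcal/mol at ωB97M-V/def2-TZVP//B3LYP-D3(BJ)/def2-SVP in the gas phase, in electronic energy, between the separate, relaxed molecules of the two sides. The blind forecast of -30.0 kcal/mol for the reaction energy in electronic energy between the separate, relaxed molecules of the two sides at ωB97M-V/def2-TZVP//B3LYP-D3(BJ)/def2-SVP in the gas phase came out 7.5 kcal/mol too high.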